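Notes to self on the carboxamide shift. What the forecaster could see: the two drawn structures, the list of bonds that change, and what was asked. What it could not see: any length, any bond order, any energy. Worth keeping that split in mind when reading the verdicts below.

The structures. The reactant is `[H]/N=[C:6](\C/[CH:1]=[CH:7]\C)[C:9](N)=O` and the product is `[H]/N=[C:6]1\C[C@H:1]1[C@@H:7](C)[C:9](N)=O`. In the reactant the imine carbon C6 carries the amide carbon C9 and a methylene group, and that methylene group is bonded to the alkene carbon C1. C1 is double-bonded to C7, which carries a methyl group. Between reactant and product, C9-C7 forms, C6-C1 forms and C9-C6 breaks. The double bond C1-C7 drops to a single bond. C6, the methylene carbon and C1 make up a three-membered ring in the product, and the amide group stands on C7. The four reacting atoms C6, C1, C7 and C9 form a ring of four at the transition state.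

The forecast. The forecaster reasoned that the reactant is well stabilised by conjugation of imine and amide, and that its alkene costs nothing. It reasoned that the product gives up this conjugation and has to pay for a three-membered ring. The forecaster concluded that the product should lie above the reactant, so the transition state should be late. On the barrier, the forecaster argued that alkene and imine carbon would have to distort out of planarity. It thought that the migrating amide carbon would have to bridge two centres that are not close in the reactant, so the barrier was expected to be high. On the geometry, the forecaster pictured an amide carbon that had largely transferred. The breaking bond was expected to be stretched beyond a normal single bond, and the forming bond from the amide carbon was expected to be the shorter of the two.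

Now the calculation.

The energies are electronic energies at B3LYP-D3/TZVP in the gas phase, each side as the set optimised it: the energies and the saddle point come from the RGD1 data set, which assigned the saddle point to this reaction with a trained classifier and reports no path followed from it at a DFT level. Ours are the bond orders (Wiberg, IAO basis) and the IAO charges, at B3LYP-D3(BJ)/def2-SVP on the set's geometries.

Geometry of the four-atom ring: the saddle point shows 2.13 Å for C9-C7 and 1.57 Å for C6-C1 and 1.91 Å for C9-C6 at the transition state. The guess that the forming bond C9-C7 would be shorter than the breaking bond C9-C6 does not hold. In bond orders the calculation gives C9-C7 with a bond order of 0.36, C6-C1 with a bond order of 0.75 and C9-C6 with a bond order of 0.47. The former double bond appears as C1-C7 with a bond order of 1.12. On the share of change for the ring-closing bond and the breaking bond: C6-C1 has made 76% of its change in bond order, and C9-C6 has made 50% of its change in bond order. For the bond that takes up the amide carbon, C9-C7 has made 38% of its change in bond order. On the two forming bonds: C6-C1 is further along than C9-C7 at the transition state. Over the whole set, on average the three forming and breaking bonds stand at 55% of their change in bond order at the transition state. The calculation also gives a synchronicity of 0.81 at the transition state.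

Energies next. The calculation gives a 94.4 kcal/mol barrier above the reactant. Between the two sides it gives a reaction energy that comes to 21.3 kcal/mol. For the way back it gives a reverse barrier of 73.1 kcal/mol above the product.

Verdicts, item by item. On the forming bond at the amide carbon: the blind forecast of 2.05 Å for C9-C7 at the transition state came out 0.08 Å too short, which counts as a hit. On the breaking bond: the forecast of 2.20 Å for C9-C6 came out 0.29 Å too long. On the position of the saddle point: the blind forecast that the transition state would be late does not hold: the saddle point is central. On the barrier: the blind forecast of 60.0 kcal/mol for the barrier came out 34.4 kcal/mol too low.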